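Start with the drawing, and read it group by group: `C[C:8](=[O:2])[C:4](C1OCCO1)=[C:1]=[O:7].C[C:3]#[C:6]C>>C[c:8]1[o:2][c:3](C)[c:6](C)[c:1](=[O:7])[c:4]1C1OCCO1`. What sits at the reacting atoms of the alpha-oxoketene `C[C:8](=[O:2])[C:4](=[C:1]=[O:7])C1OCCO1`? C8 is a carbonyl carbon: it holds O2 by a double bond, bears a methyl group and is tied to C4. C4 stands between C8 and C1, and it bears a ring group, attached through the carbon that lies between that ring's two oxygen atoms. That group is a five-membered ring of three carbons and two oxygens. C1 is the central carbon of the ketene unit, with double bonds to C4 and to O7 and no substituent of its own. And the alkyne `C[C:3]#[C:6]C`? C3 and C6 are joined by a triple bond, and each bears one methyl group. As drawn, both ends of this alkyne carry the same group.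

As drawn, from left to right, this step is a [4+2] cycloaddition of an alpha-oxoketene with an alkyne to a 4H-pyran-4-one.

Now, which bonds change? You can find them by walking round the product `C[c:3]1[o:2][c:8](C)[c:4](C2OCCO2)[c:1](=[O:7])[c:6]1C`: from C8 to O2, on to C3, C6, C1 and C4, and back to C8. That ring of the product has six members. Two bonds form, and both join the two starting molecules: O2-C3 and C1-C6. So the oxygen of the carbonyl group at C8 goes to one end of the alkyne, and the central ketene carbon goes to the other. Does any bond break outright? None does; the others change their order. Write the product with a double bond between C8 and C4 and one between C3 and C6. O2-C8 then drops to a single bond, and C4-C1 drops to a single bond. C8-C4 rises to a double bond. C3-C6, a triple bond in the alkyne, ends as a double bond of the ring. C1-O7 is drawn double on both sides, and O7 stays on C1 as the ring's carbonyl oxygen. In the product, methyl groups stand on C8 and C3, the atoms on either side of O2, and a third stands on C6, next to C1. The ring group stays on C4, between C8 and C1. A path was followed from the saddle point down to both ends. How far have O2-C3 and C1-C6 come at that saddle point, and where does this step stand among its like?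

At B3LYP-D3(BJ)/def2-SVP in the gas phase: electronic energies, counted from the complex of the two partners; a bond's progress is the share made of its change in Wiberg bond order between the path's two ends. The barrier comes to 23.3 kcal/mol, the reaction energy to -53.0 kcal/mol. The saddle point has O2-C3 at 2.31 Å (bond order 0.13) and C1-C6 at 1.94 Å (bond order 0.43). On the mean the two forming bonds have come 27% of their way at the saddle point; the 102 steps of its class computed alike show a median of 24%, eight of ten between 15% and 27%: this step lies at the upper edge of that span, within a point of its end. Halved at the median of their reaction energies, -58.8 kcal/mol, these steps show a median of 21% at the saddle points of the more downhill half and of 26% in the other half: in this class the bonds have come less far at the saddle points of the more downhill steps; this step is of the less downhill half. From class to class: of the 116 classes computed alike, the third whose median reaction energies are the most downhill (-107.7 kcal/mol to -31.9 kcal/mol) has its classes' saddle points at a median of 27%, the middle third 40%, the third at the uphill end (-6.0 kcal/mol to +37.8 kcal/mol) 51%; this step's class, at -58.8 kcal/mol, is of the first third; for related steps textbooks know this direction, the more downhill the earlier the saddle point, as the Hammond postulate. Of every 100 steps of this step's class 0 have the bond in O2-C3's place further along at the saddle point, 81 the one in C1-C6's place, and in 19 the two are level or no call can be made; in this step C1-C6 is the further along. Within 9 points of the median of this step's class: there lie eight of ten or more of its steps, and so much a next step of the class has to allow for; less far the more downhill that next step is.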